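Which bonds have to be made and broken in `CC[C:5]#[N+:3][O-:1].COB(OC)[C:9]#[CH:2]>>CC[c:5]1[n:3][o:1][c:9](B(OC)OC)[cH:2]1`, and what stands at the reacting atoms?

As drawn, from left to right, this step is a 1,3-dipolar cycloaddition of a nitrile oxide to an alkyne.

C5-C2 and O1-C9 are the two bonds to be made, and no bond is drawn as breaking outright. C5-N3 is a triple bond in the nitrile oxide and a double bond in the product; C2-C9 is a triple bond in the alkyne and a double bond in the product. The nitrile oxide brings C5, N3 and O1 in a row: C5 carries an ethyl group, N3 carries the formal positive charge, and O1, the terminal oxygen, carries the formal negative charge. The alkyne brings C9 and C2: C9 carries a boron atom with two methoxy groups, and C2 carries one hydrogen. C5-C2 joins the ethyl-bearing carbon to the hydrogen-bearing carbon, and O1-C9 joins the oxygen to the boron-bearing carbon. The product is a neutral five-membered ring of O1, N3, C5, C2 and C9.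

Each barrier stands above the separated molecules; the barriers told here are electronic energies, all at B3LYP-D3(BJ)/def2-SVP; the geometries are those optimised in the gas phase, and a solvent model enters by single-point energies on them. The barrier of this step is 5.9 kcal/mol in the gas phase, 7.3 kcal/mol in a conductor-like polarizable continuum model of acetonitrile: a change of +1.4 kcal/mol. In the class as counted, 285 steps, the shifts centre on a median of +2.0 kcal/mol, with eight of ten inside +1.1 kcal/mol to +2.9 kcal/mol; this step is one of the counted; it lies within that span. Turning to a further step of this class, add 2.0 kcal/mol to its barrier in the gas phase to estimate the one in the conductor-like model of acetonitrile; the margin on that is 0.9 kcal/mol (so far does the span reach from its median); the margin is as wide as the shift scatters in the class and says nothing of a model's accuracy. Worked through for this step, 5.9 kcal/mol plus 2.0 kcal/mol equals 7.9 kcal/mol; the calculation in the conductor-like model of acetonitrile gives 7.3 kcal/mol, and that leaves 0.6 kcal/mol, inside the margin; with nothing added the gap would be 1.4 kcal/mol.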